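`Brc1ccc([C:5](/[CH:1]=[CH:3]\[CH3:6])=[O:8])cc1`

Start with what the drawing alone can vouch for. C5 bears three things: the bromophenyl ring, the carbonyl oxygen O8 and C1. C1 is double bonded to C3, and C3 carries C6, the carbon of a methyl group that has H6 among its three hydrogens. On the C3-C1 double bond, that methyl group stands cis to the carbonyl group.

Which atoms have to move, then? The reaction as drawn is `Brc1ccc([C:5](/[CH:1]=[CH:3]\[CH3:6])=[O:8])cc1>>Brc1ccc(/[C:5](=[CH:1]/[CH:3]=[CH2:6])[OH:8])cc1`. The step drawn here, read from left to right, is a [1,5] sigmatropic shift of hydrogen from a methyl group, cis to the carbonyl group, to the oxygen of an enone or enal, giving a dienol. H6 passes from C6 to O8: H6-C6 breaks and H6-O8 forms. In the same step, C6-C3 rises to a double bond, C3-C1 drops to a single bond, C1-C5 rises to a double bond and C5-O8 drops to a single bond.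

That much is drawing, and the rest is only expectation until it is checked. The forecaster reasoned that the chain would have to distort with H6-C6 stretched, and that this distortion would fix the height of the barrier. The forecaster judged the dienol less stable than the enone, and it concluded that the transition state would be late. The forecaster thought that H6-C6 and H6-O8 would change together in one motion, and it inferred that the path would run in one stage.

Each of these claims now goes before the calculation. Here the level is B3LYP-D3(BJ)/def2-SVP in the gas phase, energies are told in electronic energy and a barrier is measured from the minimum at the reactant end of the path, save where something else is named. The bond orders are of Wiberg's kind, in the IAO basis.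

Where does H6 stand between C6 and O8 on the climb? 23% of the way along the stretch of the path in which the bonds change, the electronic energy at B3LYP-D3(BJ)/def2-SVP in the gas phase lies 17.7 kcal/mol above the minimum at the reactant end of the path; H6-O8 measures 1.56 Å (bond order 0.14), H6-C6 measures 1.15 Å (0.76).

Where does the transition state lie? 42% of the stretch of the path in which the bonds change lies before the transition state.

How high is the climb to it? The larger basis and the newer functional give a barrier that comes to 30.3 kcal/mol above the minimum at the reactant end of the path, in electronic energy at ωB97M-V/def2-TZVP//B3LYP-D3(BJ)/def2-SVP in the gas phase. The path itself has a barrier that comes to 27.2 kcal/mol above the minimum at the reactant end of the path, in electronic energy at B3LYP-D3(BJ)/def2-SVP in the gas phase. The blind forecast of 35.0 kcal/mol for the barrier in electronic energy above the minimum at the reactant end of the path at B3LYP-D3(BJ)/def2-SVP in the gas phase lies 7.8 kcal/mol over the calculated value.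

How far have the bond changes come at that saddle point? The blind forecast that the transition state would be late does not hold: judged by how far the bond changes have come at the transition state, 53% on average (under 40% early, over 60% late), the transition state is central; the per cent of the stretch says where it lies on the way, which is another measure.

Do H6-C6 and H6-O8 change together or one after the other? H6-C6 and H6-O8 are about equally far along at the transition state. H6-C6 reaches half of its change at 40% of the stretch of the path in which the bonds change, and H6-O8 reaches half of its change at 42% of that stretch. On the sequence of the two bonds, the blind forecast that the two bonds would change together along the path is left without a verdict here.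

One more claim remains to be checked: how many stages does the path run in? The forecast that the path would run in one stage holds: along the path the bonds change in one stage.

How much of H6-C6 is left further along, and what has H6-O8 become? 97% of the way along the stretch of the path in which the bonds change, the electronic energy at B3LYP-D3(BJ)/def2-SVP in the gas phase lies 13.7 kcal/mol above the minimum at the reactant end of the path; H6-O8 measures 0.98 Å (bond order 0.77), H6-C6 measures 1.89 Å (0.07).

Is that all? The path goes on beyond the point at 97% of that stretch: the energy there is still 3.8 kcal/mol above the minimum at the product end of the path. The whole step carries a 9.9 kcal/mol reaction energy between the minima at the two ends of the path, in electronic energy at B3LYP-D3(BJ)/def2-SVP in the gas phase.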